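Student: In this step, what changes at which atoms, and how high is the barrier?

Tutor: Let us begin with the groups on the reacting atoms, as the structures show them: `Clc1ccc(-c2ccc[c:1]([N+:9]#[C-:7])c2)cc1>>Clc1ccc(-c2ccc[c:1]([C:7]#[N:9])c2)cc1`. As drawn, from left to right, this step is a rearrangement of an isocyanide to a nitrile. On the left, C1 is a carbon of a benzene ring, and it carries N9. A triple bond joins N9 to C7, and these two atoms bear the formal charges: plus on N9 and minus on C7. C7 is the end of the group and bears no further atom. Each of the two ring carbons next to C1 carries a hydrogen. One of these two carbons is bonded to the ring carbon that holds a second benzene ring. That places the second ring meta to the isocyanide group. The second ring carries a chlorine, para to the bond between the two rings. The chlorine and the second ring stand apart from the reacting atoms, and both appear on the right of the arrow just as on the left. Three atoms take part in the change: C1, N9 and C7. Two bonds change in this step: C1-N9 breaks, and C1-C7 forms. N9 and C7 remain joined to each other on both sides of the arrow. In the product, C1 bears C7, N9 has become the end of the group, and the new cyano group carries no formal charges.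

Both barriers are electronic energies in the gas phase, counted from the reactant at its lowest located minimum, on geometries from B3LYP-D3(BJ)/def2-SVP. From B3LYP-D3(BJ)/def2-SVP to ωB97M-V/def2-TZVP this step's barrier goes from 42.2 kcal/mol to 37.1 kcal/mol: by -5.1 kcal/mol. Eight of ten of the 192 steps of its class computed alike show a move between -5.7 kcal/mol and -4.8 kcal/mol, with a median of -5.0 kcal/mol: this step lies inside that span. What to allow for on a next step of this class computed alike: 0.7 kcal/mol around the barrier at B3LYP-D3(BJ)/def2-SVP with the class's median added, as in eight of ten or more of these steps. For this step the sum is 37.2 kcal/mol and the barrier at ωB97M-V/def2-TZVP 37.1 kcal/mol: 0.1 kcal/mol apart, within the allowance.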